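Let us put the two molecules on the board and read what sits where. Here is the step as drawn: `C/[N+:9]([O-:4])=[CH:3]/c1cccc(Cl)c1.C[C:7]#[C:6]C=O>>C[N:9]1[O:4][C:6](C=O)=[C:7](C)[C@@H:3]1c1cccc(Cl)c1`. On the left, N9 carries a methyl group and O4, and C3 carries one hydrogen and a phenyl ring with a chlorine on it. In the partner, C7 carries a methyl group and C6 carries an aldehyde group, with C7-C6 drawn as a triple bond. On the right, C3-C7 and O4-C6 are new bonds, and N9, O4, C6, C7 and C3 close a ring of five atoms. C3-N9 drops to a single bond, and C7-C6 stands as a double bond.

As drawn, from left to right, this step is a 1,3-dipolar cycloaddition of a nitrone to an alkyne.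

We optimise the saddle point and the minima on both sides at B3LYP-D3(BJ)/def2-SVP. Each other level is then a single point on those structures. That leaves us with questions for the board. How high does the barrier stand at the level of the geometry? What do the other two levels give for it? And what energy do they give for the whole step?

The level is B3LYP-D3(BJ)/def2-SVP in the gas phase, the energies are given in electronic energy and a barrier is counted from the separated molecules, unless something else is named. The calculation starts us off with a barrier that comes to 9.7 kcal/mol above the separated molecules, in electronic energy at B3LYP-D3(BJ)/def2-SVP in the gas phase. Taking one basis set after the other, the next entry on the board is a barrier that comes to 14.5 kcal/mol above the separated molecules, in electronic energy at B3LYP-D3(BJ)/def2-TZVP//B3LYP-D3(BJ)/def2-SVP in the gas phase. Then we change functional on that basis set, and the column closes with a barrier that comes to 14.1 kcal/mol above the separated molecules, in electronic energy at ωB97M-V/def2-TZVP//B3LYP-D3(BJ)/def2-SVP in the gas phase.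

Now the whole step, from the separate molecules on the left to the ring on the right. The first entry in this second column is a reaction energy that comes to -45.0 kcal/mol between the separate, relaxed molecules of the two sides, in electronic energy at B3LYP-D3(BJ)/def2-SVP in the gas phase. Beneath it we write a reaction energy that comes to -37.2 kcal/mol between the separate, relaxed molecules of the two sides, in electronic energy at B3LYP-D3(BJ)/def2-TZVP//B3LYP-D3(BJ)/def2-SVP in the gas phase. The third entry is a reaction energy that comes to -47.5 kcal/mol between the separate, relaxed molecules of the two sides, in electronic energy at ωB97M-V/def2-TZVP//B3LYP-D3(BJ)/def2-SVP in the gas phase.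

Let us go back to the barriers and set each one against the entry for the geometry's own level, taking the levels in the order we used. From B3LYP-D3(BJ)/def2-SVP to B3LYP-D3(BJ)/def2-TZVP//B3LYP-D3(BJ)/def2-SVP the barrier, counted from the separated molecules, rises by 4.8 kcal/mol; both barriers are in electronic energy in the gas phase. For the last level on the board, from B3LYP-D3(BJ)/def2-SVP to ωB97M-V/def2-TZVP//B3LYP-D3(BJ)/def2-SVP the barrier, counted from the separated molecules, rises by 4.4 kcal/mol; both barriers are in electronic energy in the gas phase.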